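Which bonds change in `[CH:4]#[N+:8][CH2-:2].COC[CH:5]=[CH2:3]>>COC[C@@H:5]1[CH2:2][N:8]=[CH:4][CH2:3]1`, and what does the calculation give for the barrier of this step? The step drawn here, read from left to right, is a 1,3-dipolar cycloaddition of a nitrile ylide to an alkene. Two bonds have to be made, C4-C3 and C2-C5, and none has to be broken. In the ylide `[CH:4]#[N+:8][CH2-:2]`, C4 carries one hydrogen and is triply bonded to N8, which bears a formal positive charge; C2 is a methylene end bonded to N8 and bears a formal negative charge. The alkene `[CH2:3]=[CH:5]COC` has a methylene end at C3, while C5 carries one hydrogen and the methoxymethyl group. C3-C5 drops to a single bond, and the triple bond at C4 becomes a carbon-nitrogen double bond. The product `COC[C@H:5]1[CH2:3][CH:4]=[N:8][CH2:2]1` is a neutral five-membered ring, in the order C5, C2, N8, C4, C3, and C5 is its stereocentre, configured as drawn. Every barrier here is an electronic energy at B3LYP-D3(BJ)/def2-SVP; each barrier stands above the separated molecules; no structure was relaxed in a solvent model: each such model acts on the gas-phase geometries as they are. This step's barrier stands at 4.0 kcal/mol in the gas phase and at 5.5 kcal/mol in a conductor-like polarizable continuum model of toluene; the shift with the change of medium is +1.5 kcal/mol. Looking at all 166 counted steps of this class, the barrier shifts by a median of +1.0 kcal/mol, in eight of ten steps by +0.5 kcal/mol to +1.5 kcal/mol; this step, itself counted, lies at the upper edge of that span. When a further step of the class is taken up, its barrier in the gas phase plus 1.0 kcal/mol stands for the one in the conductor-like model of toluene; the margin on that is 0.5 kcal/mol (so far does the span reach from its median); the margin speaks of the shift alone and leaves open whether the continuum model is right. For the step at hand, 4.0 kcal/mol plus 1.0 kcal/mol gives 5.0 kcal/mol; in the conductor-like model of toluene the calculation finds 5.5 kcal/mol; the two lie 0.5 kcal/mol apart, inside the margin; with nothing added the gap would be 1.5 kcal/mol.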